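`CN1[CH2:3][CH:1]=[C:9](c2ccoc2)[CH2:8]1>>Cn1[cH:3][cH:1][c:9](-c2ccoc2)[cH:8]1.[H][H]`

`CN1[CH2:3][CH:1]=[CH:9][CH2:8]1>>Cn1[cH:3][cH:1][cH:9][cH:8]1.[H][H]`

As drawn, from left to right, either reaction is a loss of dihydrogen from a five-membered ring (a 1,4-elimination across the ring).

The 3-furyl member and the hydrogen member share a five-membered ring of one nitrogen, which carries a methyl group, and four carbons. Going round the ring from the nitrogen, the carbons are C3, C1, C9 and C8. C3 and C8 are the two methylene carbons bonded to the nitrogen, and C1 and C9 are joined by the ring's one double bond. Both members are drawn with one change. H3 leaves C3 and H8 leaves C8, so the H3-C3 and C8-H8 bonds break, and the new H3-H8 bond forms between those two hydrogens. Inside the ring, C1-C9 drops to a single bond, and C3-C1 and C9-C8 each rise to a double bond. The one group that is changed sits on C9: the 3-furyl member carries a furan ring there, joined through one of its carbons, and the hydrogen member carries a plain hydrogen. C9 itself neither gains nor loses an atom. It is bonded directly to C8, which gives up H8, and C1 stands between it and C3. The products are dihydrogen and a pyrrole ring with the methyl group on its nitrogen, and in the 3-furyl member the furan ring stays on C9.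

Two barriers that lie 1.0 kcal/mol or less apart count as too close to call; a barrier means, for both members, the height above the reactant at its lowest located minimum; both media use one set of geometries, optimised in the gas phase; the numbers compared are electronic energies at B3LYP-D3(BJ)/def2-SVP.

In the gas phase the calculation gives 47.1 kcal/mol for the 3-furyl member and 45.2 kcal/mol for the hydrogen member: the hydrogen member has the lower barrier, by 1.9 kcal/mol.

The 3-furyl member's barrier stands at 46.3 kcal/mol and the hydrogen member's at 44.5 kcal/mol in a conductor-like polarizable continuum model of toluene, a gap of 1.8 kcal/mol with the hydrogen member as the lower.

From the gas phase to the conductor-like model of toluene the 3-furyl member's barrier moves by -0.8 kcal/mol and the hydrogen member's by -0.7 kcal/mol; the hydrogen member's barrier less the 3-furyl member's makes a gap of -1.9 kcal/mol before the change and of -1.8 kcal/mol after, a move of 0.1 kcal/mol.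

Taking the counted pairs of the class together, 213 pairs of 178 reactions, a single barrier moves by a median of 0.4 kcal/mol, the gap of a pair by a median of 0.1 kcal/mol, signs left aside; eight of ten gaps stay within 0.1 kcal/mol; where the gap is called in the gas phase, in 60 pairs, the order holds in the conductor-like model of toluene in 53, turns in none and is too close to call in 7; the count takes in this pair too.

With a further pair of the class in view, take the gap in the gas phase as the estimate of the gap in the conductor-like model of toluene, usually to within 0.1 kcal/mol; the barriers themselves move at least twice as far: 0.4 kcal/mol in the median against 0.1 kcal/mol; what is counted is what the change of medium does to a pair's gap, not the error of the continuum model.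

Worked on this pair: a move of 0.1 kcal/mol, within the allowance of 0.1 kcal/mol; the hydrogen member has the lower barrier in the gas phase and in the conductor-like model of toluene alike: the order holds.

How often such an estimate holds was counted on some computed cases of the class; for further cases it may hold less often.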